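You asked what this bicyclic diene with a cyclobutyl group turns into, and which of its bonds are gone on the other side. Start with the groups at the reacting atoms in the reaction as drawn: `C1CC([C@@H:8]2[C@H:2]3[CH:11]=[CH:3][C@H:9]([CH:4]=[CH:6]3)[CH2:5]2)C1>>[cH:3]1[cH:11][cH:2][cH:6][cH:4][cH:9]1.C1CC([CH:8]=[CH2:5])C1`. C8 carries the cyclobutyl group and one hydrogen, its neighbour C5 is a methylene carbon, and C2 and C9 each bear one hydrogen. As drawn, from left to right, this step is a retro-Diels-Alder loss of an alkene from a bicyclooctadiene to an arene.

The left side is a single molecule, `[CH:3]1=[CH:11][C@H:2]2[CH:6]=[CH:4][C@@H:9]1[CH2:5][C@@H:8]2C1CCC1`. C2 and C9 are its bridgeheads, joined by three two-carbon bridges: one holds the double bond C11-C3, one holds the double bond C4-C6, and the saturated one runs through C8 and C5. The right side holds two molecules. One is benzene, `[cH:3]1[cH:11][cH:2][cH:6][cH:4][cH:9]1`, its ring made of C3, C11, C2, C6, C4 and C9. The other is vinylcyclobutane, `[CH2:5]=[CH:8]C1CCC1`, with C8 and C5 as its alkene carbons. Two bonds break, C2-C8 and C9-C5. No pair of atoms apart on the left is bonded on the right. C5-C8 rises to a double bond. C2-C11, C2-C6, C3-C9 and C9-C4, drawn single on the left, gain double-bond character in the benzene ring, where C11-C3 and C4-C6 are ring bonds as well.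

The energies are electronic, in the gas phase; one set of geometries, optimised at B3LYP-D3(BJ)/def2-SVP, serves both levels; reaction energies are differences between the separate, relaxed molecules of the two sides. The reaction energy of this step is -5.6 kcal/mol at B3LYP-D3(BJ)/def2-SVP, -0.9 kcal/mol at ωB97M-V/def2-TZVP; that is a shift of +4.7 kcal/mol. Among the 149 steps counted for this class, the same change of level shifts the reaction energy by +3.6 kcal/mol in the median, by +2.4 kcal/mol to +5.3 kcal/mol in eight of ten; among those counted, this step lies inside that span. As to a further step of the class, the class's rule gives its reaction energy at ωB97M-V/def2-TZVP as the one at B3LYP-D3(BJ)/def2-SVP plus 3.6 kcal/mol, usually to within 1.7 kcal/mol (how far the span above reaches from its median); that margin is on the change of level alone. Worked on this step, -5.6 kcal/mol plus 3.6 kcal/mol makes -2.0 kcal/mol; the calculation at ωB97M-V/def2-TZVP has -0.9 kcal/mol, a gap of 1.1 kcal/mol, inside the margin.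

How often such an estimate holds was counted on some computed cases of the class; for further cases it may hold less often.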